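A: Look at the bonds in `COC(OC)[C:5](/[CH:9]=[CH:8]\[CH:10]=[CH:4]/[CH:6]=[CH2:7])=[CH2:2]>>COC(OC)/[C:5]1=[CH:9]/[CH:8]=[CH:10]\[CH:4]=[CH:6]/[CH2:7][CH2:2]1`. C7-C2 forms, and it joins the two methylene ends of the chain. C7-C6, C4-C10, C8-C9 and C5-C2 drop to a single bond. C6-C4, C10-C8 and C9-C5 rise to a double bond.

B: And the substituent?

A: A carbon with two methoxy groups stands on C5, and it stays there throughout. The product, `COC(OC)/C1=C/C=C\C=C/CC1`, holds an eight-membered ring.

B: Then I have three questions. How high is the saddle point between these two structures? Does that height change with the kind of energy we quote? And from which point on the energy profile do we count it?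

A: Start with what the step is. The step drawn here, read from left to right, is an 8 pi electrocyclic ring closure of an octatetraene. The barrier is counted from the lowest conformer of the tetraene; the reactant end of the computed path is a coiled form of the chain that lies above that conformer, so a height counted from that end is smaller and is not the barrier of the reaction.

B: Understood. Now give me a height, and tell me the terms of the count.

A: Here the level is ωB97M-V/def2-TZVP//B3LYP-D3(BJ)/def2-SVP in the gas phase, energies are told in electronic energy and a barrier is measured from the reactant at its lowest located minimum, save where something else is named. The saddle point stands at a 12.8 kcal/mol barrier above the reactant at its lowest located minimum, in electronic energy at ωB97M-V/def2-TZVP//B3LYP-D3(BJ)/def2-SVP in the gas phase.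

B: That is the bare electronic energy. What comes with the vibrations?

A: The next entry is a 13.1 kcal/mol barrier above the reactant at its lowest located minimum, in electronic energy with zero-point energy at ωB97M-V/def2-TZVP//B3LYP-D3(BJ)/def2-SVP in the gas phase. Then comes a 12.2 kcal/mol barrier above the reactant at its lowest located minimum, in enthalpy at ωB97M-V/def2-TZVP//B3LYP-D3(BJ)/def2-SVP in the gas phase.

B: And the quantity that goes with a rate?

A: It is the height that enters the rate constant of a step. Here the calculation has a 14.8 kcal/mol barrier above the reactant at its lowest located minimum, in free energy (harmonic, 1 atm) at ωB97M-V/def2-TZVP//B3LYP-D3(BJ)/def2-SVP in the gas phase.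

B: What does the treatment of the low modes do to that?

A: With that treatment the step shows a 14.3 kcal/mol barrier above the reactant at its lowest located minimum, in free energy (low modes after Grimme, 1 atm) at ωB97M-V/def2-TZVP//B3LYP-D3(BJ)/def2-SVP in the gas phase.

B: And if we change the standard state?

A: The harmonic treatment then gives a 14.8 kcal/mol barrier above the reactant at its lowest located minimum, in free energy (harmonic, 1 M) at ωB97M-V/def2-TZVP//B3LYP-D3(BJ)/def2-SVP in the gas phase. The treatment of the low modes gives a 14.3 kcal/mol barrier above the reactant at its lowest located minimum, in free energy (low modes after Grimme, 1 M) at ωB97M-V/def2-TZVP//B3LYP-D3(BJ)/def2-SVP in the gas phase.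

B: Now the zero. What about the coiled form at the reactant end of the path?

A: It is a starting point of its own, and it carries a 5.1 kcal/mol barrier above the minimum at the reactant end of the path, in electronic energy at ωB97M-V/def2-TZVP//B3LYP-D3(BJ)/def2-SVP in the gas phase.

B: Where does the step lead?

A: The closure has a reaction energy that comes to -21.9 kcal/mol between the minima at the two ends of the path, in electronic energy at B3LYP-D3(BJ)/def2-SVP in the gas phase. It also shows a reaction energy that comes to -24.4 kcal/mol between the minima at the two ends of the path, in electronic energy at ωB97M-V/def2-TZVP//B3LYP-D3(BJ)/def2-SVP in the gas phase.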